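Notes to self on the ring expansion `N[C:1](=[O:7])[CH:9]1O[C:3]1=O>>N[c:1]1[o:7][c:3](=O)o[cH:9]1`. Start with what is drawn. The reactant `N[C:1](=[O:7])[CH:9]1O[C:3]1=O` holds a ring of three atoms: C9, an oxygen and C3, and C3 carries a carbonyl oxygen outside the ring. C9 bears one hydrogen and the amide carbon C1. C1 carries the amino group and the carbonyl oxygen O7. The product `N[c:1]1[cH:9]o[c:3](=O)[o:7]1` is a ring of five atoms in which C3 sits between two oxygens and keeps its carbonyl oxygen.

To get from one drawing to the other, C3-C9 breaks and C3-O7 forms. C1-O7 drops to a single bond, and C1-C9 rises to a double bond. No hydrogen moves. C3, C9, C1 and O7 are the reacting atoms, and at the transition state they form a ring of four atoms.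

Now the view from the structures alone. The forecaster mistook C3-C9 for the small ring's weakest link, which in an α-lactone is the bond from C9 to the ring oxygen. It thought that the ring oxygen could donate into C9 as C3-C9 stretches, and that the amide group on C1 would add further stabilisation. The forecaster pictured C3 as an electrophilic acyl centre once it loses its carbon partner, one that O7 should be able to capture. The forecaster therefore expected C3-C9 to lengthen first, with O7 expected to close on C3 only afterwards. It concluded that the path would run in two stages through a single saddle, and that the transition state would sit midway between the two ends. The forecaster argued that oxygen donation and amide participation should offset part of the cost of cutting a carbon-carbon bond, so its barrier guess would stay on the moderate side.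

Conventions for everything below: the level is B3LYP-D3(BJ)/def2-SVP in the gas phase and the energies are given in electronic energy, unless something else is named; a barrier is counted from the minimum at the reactant end of the path. Also, bond orders are Wiberg bond orders in the IAO basis.

Walking the path from the reactant end, the thing to look at is the distance from O7 to C3 against the ring bond. 5% into the stretch of the path in which the bonds change, the electronic energy at B3LYP-D3(BJ)/def2-SVP in the gas phase stands at 15.8 kcal/mol above the minimum at the reactant end of the path; C3-O7 is 2.23 Å long (bond order 0.07), C3-C9 is 1.53 Å long (0.83).

Next question: where is the top, and what does it cost? In the calculation, the transition state lies at 46% of the stretch of the path in which the bonds change. The climb comes out as a barrier of 36.6 kcal/mol in electronic energy above the minimum at the reactant end of the path at B3LYP-D3(BJ)/def2-SVP in the gas phase. Single points on the same geometries give a barrier of 36.6 kcal/mol in electronic energy above the minimum at the reactant end of the path at ωB97M-V/def2-TZVP//B3LYP-D3(BJ)/def2-SVP in the gas phase. On the height: the blind forecast of 27.0 kcal/mol for the barrier in electronic energy above the minimum at the reactant end of the path at B3LYP-D3(BJ)/def2-SVP in the gas phase lies 9.6 kcal/mol under the calculated value. The blind forecast that the transition state would be central holds: judged by how far the bond changes have come, the transition state is central.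

What do the two bonds do relative to each other? C3-C9 reaches half of its change at 38% of the stretch of the path in which the bonds change, while C3-O7 reaches half of its change at 61% of that stretch. Turning to the sequence, the blind forecast that C3-C9 would change before C3-O7 along the path holds: along the path C3-O7 lags behind C3-C9. As for the shape of the profile, the forecast that the path would run in two stages does not hold: the path runs in one stage.

Last, the product end of the stretch, again with an eye on the same two distances. 97% into the stretch of the path in which the bonds change, the electronic energy at B3LYP-D3(BJ)/def2-SVP in the gas phase stands at 9.1 kcal/mol above the minimum at the reactant end of the path; C3-O7 is 1.48 Å long (bond order 0.86), C3-C9 is 2.11 Å long (0.02).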